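I have two reactions to read. I draw both and say nothing yet: `C/[C:6](N)=[CH:7]\[CH:1]=[CH2:12]>>C[C@:6]1(N)[CH2:12][CH:1]=[CH:7]1` and `C=[C:2]=[N:4]C.O=[N:10][OH:3]>>C=[C:2]([N:4](C)[N:10]=O)[OH:3]`.

I take the first reaction. One molecule goes in, `C/[C:6](N)=[CH:7]\[CH:1]=[CH2:12]`. I read the chain. The four labelled carbons stand in a row: C6, C7, C1, C12. C6 carries a methyl group and an amino group. C7 and C1 each carry one hydrogen. C12 is the methylene end. Two double bonds with one single bond between them: this is a diene.

Now the changes, one at a time. C6-C12 forms. That is the one new bond, and it joins the two ends of the row. C6-C7 drops to a single bond. C7-C1 rises to a double bond. C1-C12 drops to a single bond. I find no bond that breaks. What comes out is `C[C@:6]1(N)[CH2:12][CH:1]=[CH:7]1`, a cyclobutene. The ring as drawn has four members. C6 still holds its methyl group and its amino group, and it now has four single bonds and is drawn as a stereocentre. That ring and that stereocentre are what the start did not have. At the saddle point the reacting atoms form a ring of four atoms.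

How high is the climb, and from where is it counted?

The first reaction's barriers are counted from the minimum at the reactant end of the path, the second's from the separated molecules; all stand at ωB97M-V/def2-TZVP on geometries from B3LYP-D3(BJ)/def2-SVP in the gas phase. The frequencies at B3LYP-D3(BJ)/def2-SVP give the zero-point and thermal terms; the temperature is 298.15 K. From electronic energy to free energy, the first reaction's barrier in kcal/mol reads 39.4, 38.4 (zero-point energy added), 37.8 (enthalpy), 39.3 (free energy, harmonic, 1 atm), 39.1 (free energy, low modes after Grimme, 1 M).

I move on to the second reaction. Two molecules go in. One is `C=[C:2]=[N:4]C`, a ketenimine. I read it from the left: a methylene end, then C2, then N4, then a methyl group on N4. C2 holds two double bonds, one to each side. The other molecule is `O=[N:10][OH:3]`, nitrous acid. N10 has a double bond to an unlabelled oxygen and a single bond to O3. O3 bears a hydrogen.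

Again the changes, one at a time. N4-N10 forms. C2-O3 forms. Two new bonds, then. O3-N10 breaks. N4-C2 drops to a single bond. I commit to this reading: the acid is cut between its hydroxyl part and its nitroso part, and each part lands on one end of the carbon-nitrogen double bond. O3 keeps its hydrogen throughout. What comes out is one molecule, `C=[C:2]([N:4](C)[N:10]=O)[OH:3]`. C2 now carries a hydroxyl group and keeps its double bond to the methylene end. N4 carries the methyl group and the nitroso group. The nitrogen-nitrogen bond is what the start did not have. This product is an open chain. At the saddle point the reacting atoms C2, N4, N10 and O3 form a ring of four atoms.

How high is this climb in the same five kinds of energy?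

The barrier of the second reaction, kind by kind, in kcal/mol: 37.4 (electronic energy), 38.0 (with zero-point energy), 37.3 (enthalpy), 49.7 (free energy, harmonic, 1 atm), 48.0 (free energy, low modes after Grimme, 1 M).

Now I set the two drawings side by side. Alike: in each, four bonds change, and in each the reacting atoms form a ring of four atoms at the saddle point. Each ends in one molecule. Unlike: the reacting atoms of the first reaction are all carbons, while those of the second reaction are one carbon, two nitrogens and one oxygen. The first reaction keeps its ring in the product; the second reaction opens out again into a chain. The first reaction forms one bond and breaks none; the second reaction forms two and breaks one. The two share no molecule, and they differ in much besides.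

What do I get when I count the molecules that go in, and when I look for hydrogen among the reacting atoms? On both points, two molecules go into the second reaction, one into the first reaction; in neither is a hydrogen among the atoms whose bonds form or break.

What happens on the way from enthalpy to free energy? The calculation finds that from enthalpy to free energy (harmonic, 1 atm) the second reaction's barrier shifts by +12.4 kcal/mol and the first reaction's by +1.5 kcal/mol; 10.9 kcal/mol lies between the two steps, and the higher one is the second reaction's.

Next comes each step among reactions of its own kind. For the one, among the 6,951 computed reactions from one molecule the step from enthalpy to free energy has a median of +0.4 kcal/mol and its first and last tenth at -0.7 kcal/mol and +1.7 kcal/mol: the first reaction's, +1.5 kcal/mol, lies between these two tenths. For the other, the second reaction's step from enthalpy to free energy, +12.4 kcal/mol, lies between the first and the last tenth of the 1,302 computed reactions from two molecules: median +12.4 kcal/mol, first and last tenth +10.4 kcal/mol and +14.0 kcal/mol.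

The closing entry of each row stands at another standard state. What does that change do?

Moving the standard state from 1 atm to 1 M lowers the free-energy barrier by 1.9 kcal/mol at 298.15 K (RT ln 24.46) where two molecules become one saddle point, as in the second reaction, and leaves it as it is where one species goes in, as in the first reaction.

Next comes the order of the two barriers. In the computed numbers, the first reaction's barrier is the higher by 2.0 kcal/mol in electronic energy and the lower by 8.9 kcal/mol in free energy (low modes after Grimme, 1 M): the two have changed places.

Next come the other pairs of this kind. Here, as in 100 of 100 pairs of this kind, the reaction from two molecules has the higher step from enthalpy to free energy.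

Two molecules that move and turn freely become one structure at the saddle point; motions of whole molecules become vibrations, entropy is lost, and at 298.15 K that loss raises the free-energy barrier.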